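`CC(=O)/[CH:1]=[N+:2](/C)[O-:5].CO/[CH:8]=[CH:9]/C#N`

What happens to the atoms when this nitrone meets this alkene, and how high is the barrier on the way?

Start with the ring of five atoms in which the bonds change: C1, N2 and O5 belong to one molecule, C8 and C9 to the other. Let us write the step out, so that you can follow every label: `CC(=O)/[CH:1]=[N+:2](/C)[O-:5].CO/[CH:8]=[CH:9]/C#N>>CO[C@H:8]1[O:5][N:2](C)[C@H:1](C(C)=O)[C@@H:9]1C#N`. The step drawn here, read from left to right, is a 1,3-dipolar cycloaddition of a nitrone to an alkene.

Read the left side slowly. In `CC(=O)/[CH:1]=[N+:2](/C)[O-:5]`, C1 carries one hydrogen and an acetyl group, and it is double-bonded to N2. N2 has a formal positive charge, bears a methyl group and is joined to O5, which has a formal negative charge. In `CO/[CH:8]=[CH:9]/C#N`, C8 carries the methoxy group, C9 carries the cyano group, and the two carbons are joined by a double bond.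

Now the right side, `CO[C@H:8]1[O:5][N:2](C)[C@H:1](C(C)=O)[C@@H:9]1C#N`. C1 is bonded to C9 and O5 to C8, so a ring closes through O5, N2, C1, C9 and C8. Two bonds form, C1-C9 and O5-C8. C1-N2 drops to a single bond. C9-C8 drops to a single bond. The path we follow runs through the exo transition state, with the cyano group as the reference group and the carbonyl group on C1 s-trans.

Two remarks before any number. Unless something else is named, barriers are counted from the complex of the two partners and given in electronic energy, in the gas phase, at B3LYP-D3(BJ)/def2-SVP. Also, the bond orders are of Wiberg's kind, in the IAO basis.

Now walk the path from the reactant end. The pairs to watch are C1 with C9 and O5 with C8, the atoms of the two bonds that form. Once 5% of the stretch of the path in which the bonds change lies behind, the electronic energy at B3LYP-D3(BJ)/def2-SVP in the gas phase has come to 6.6 kcal/mol above the complex of the two partners; C1-C9 measures 2.74 Å (bond order 0.05), O5-C8 measures 2.43 Å (0.08).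

Where does the transition state lie? The transition state lies at 51% of the stretch of the path in which the bonds change.

What do C1-C9 and O5-C8 look like at that place? Once 51% of the stretch of the path in which the bonds change lies behind, the electronic energy at B3LYP-D3(BJ)/def2-SVP in the gas phase has come to 17.7 kcal/mol above the complex of the two partners; C1-C9 measures 2.22 Å (bond order 0.36), O5-C8 measures 1.96 Å (0.42).

How far have the two forming bonds come, measured by bond order? The two forming bonds have made 41% of their change in bond order at the transition state, on average: by that measure (under 40% early, over 60% late) it is central; where it lies on the way, in per cent of the stretch, is another measure.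

How high is the climb? The calculation gives the step a 17.7 kcal/mol barrier above the complex of the two partners, in electronic energy at B3LYP-D3(BJ)/def2-SVP in the gas phase. Beside it stands a 19.0 kcal/mol barrier above the complex of the two partners, in electronic energy at ωB97M-V/def2-TZVP//B3LYP-D3(BJ)/def2-SVP in the gas phase. The path runs in one stage.

Keep your eye on C1-C9 and O5-C8 for one more look along the path. Once 97% of the stretch of the path in which the bonds change lies behind, the electronic energy at B3LYP-D3(BJ)/def2-SVP in the gas phase has come to 7.8 kcal/mol below the complex of the two partners; C1-C9 measures 1.71 Å (bond order 0.86), O5-C8 measures 1.48 Å (0.89). The path goes on beyond the point at 97% of that stretch: the energy there is still 6.1 kcal/mol above the minimum at the product end of the path. The step as a whole comes to a reaction energy of -13.9 kcal/mol between the minima at the two ends of the path, in electronic energy at B3LYP-D3(BJ)/def2-SVP in the gas phase. On the same geometries the more reliable ωB97M-V/def2-TZVP gives this step a reaction energy of -24.0 kcal/mol.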